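`Fc1ccccc1[C:3]([CH2:6][C:1](=[O:9])[O-:4])=[O:2]`

Start with the carboxylate carbon C1, which carries O9 and O4 and is bound to the methylene carbon C6. On its other side C6 is bound to C3, the ketone carbon with O2. C3 also carries a benzene ring with a fluorine at the ortho position, so the acid group and the ketone stand on the two sides of one methylene carbon. The step is drawn as `Fc1ccccc1[C:3]([CH2:6][C:1](=[O:9])[O-:4])=[O:2]>>[O:9]=[C:1]=[O:4].Fc1ccccc1[C:3](=[CH2:6])[O-:2]`. The step drawn here, read from left to right, is a loss of carbon dioxide from a beta-keto carboxylate. Reading the two sides against each other, C1-C6 breaks, O4-C1 rises to a double bond, C6-C3 rises to a double bond and C3-O2 drops to a single bond. The formal negative charge stands on O4 on the left of the arrow and on O2 on the right.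

The forecaster reasoned that the electron pair left at C6 would be taken up by the ketone. It expected the growing negative charge to spread onto O2 and, mistakenly, into the aryl ring; the ring is cross-conjugated at C3, so resonance shares the charge only between C6 and O2. The forecaster judged that the net effect of the ortho fluorine would be small. The forecaster reasoned that a polar continuum would stabilise the dispersed enolate charge less than the compact carboxylate, and that this would raise the barrier modestly over the bare cost of breaking the bond.

For the energy of the whole step, two exchanges should matter. The forecaster pictured one carbon-carbon single bond traded for the second carbon-oxygen double bond of carbon dioxide. It pictured the delocalization of the carboxylate traded for that of the aryl enolate. The forecaster judged that these exchanges would roughly cancel. The products were expected to lie slightly below the reactant because, in the forecaster's picture, the aryl ketone should make an unusually good enolate.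

The question of height needs a convention. What follows is electronic energy at ωB97M-V/def2-TZVP on geometries from B3LYP-D3(BJ)/ma-def2-SVP (with p functions on hydrogen) in a conductor-like polarizable continuum model of water, with each barrier counted from the reactant at its lowest located minimum, wherever nothing else is named; the geometries were optimised in that medium too. The saddle point of this step has a barrier that comes to 21.5 kcal/mol in electronic energy above the reactant at its lowest located minimum at ωB97M-V/def2-TZVP//B3LYP-D3(BJ)/ma-def2-SVP (with p functions on hydrogen) in a conductor-like polarizable continuum model of water. The blind forecast of 23.0 kcal/mol for the barrier in electronic energy above the reactant at its lowest located minimum at ωB97M-V/def2-TZVP//B3LYP-D3(BJ)/ma-def2-SVP (with p functions on hydrogen) in a conductor-like polarizable continuum model of water lies 1.5 kcal/mol over the calculated value and counts as a hit.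

That figure is one kind of energy among several for the same saddle point. Once zero-point energy enters, the step shows a barrier that comes to 18.8 kcal/mol in electronic energy with zero-point energy above the reactant at its lowest located minimum at ωB97M-V/def2-TZVP//B3LYP-D3(BJ)/ma-def2-SVP (with p functions on hydrogen) in a conductor-like polarizable continuum model of water. The enthalpy of activation is the difference in enthalpy between the saddle point and the reactant, so it carries the vibrational and thermal terms at constant pressure. For this kind of energy the step has a barrier that comes to 19.2 kcal/mol in enthalpy above the reactant at its lowest located minimum at ωB97M-V/def2-TZVP//B3LYP-D3(BJ)/ma-def2-SVP (with p functions on hydrogen) in a conductor-like polarizable continuum model of water. The free energy in its plain harmonic form brings a barrier that comes to 18.6 kcal/mol in free energy (harmonic, 1 atm) above the reactant at its lowest located minimum at ωB97M-V/def2-TZVP//B3LYP-D3(BJ)/ma-def2-SVP (with p functions on hydrogen) in a conductor-like polarizable continuum model of water. The treatment of the low modes comes next, with a barrier that comes to 18.6 kcal/mol in free energy (low modes after Grimme, 1 atm) above the reactant at its lowest located minimum at ωB97M-V/def2-TZVP//B3LYP-D3(BJ)/ma-def2-SVP (with p functions on hydrogen) in a conductor-like polarizable continuum model of water. The standard state is the last choice, and the two remaining combinations are a barrier that comes to 18.6 kcal/mol in free energy (harmonic, 1 M) above the reactant at its lowest located minimum at ωB97M-V/def2-TZVP//B3LYP-D3(BJ)/ma-def2-SVP (with p functions on hydrogen) in a conductor-like polarizable continuum model of water and a barrier that comes to 18.6 kcal/mol in free energy (low modes after Grimme, 1 M) above the reactant at its lowest located minimum at ωB97M-V/def2-TZVP//B3LYP-D3(BJ)/ma-def2-SVP (with p functions on hydrogen) in a conductor-like polarizable continuum model of water.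

A barrier also needs a zero. The reactant is a single anion, so the count has no complex of two partners to start from. The path itself has a reactant end, and that minimum is a starting point of its own. Counted from there, the step shows a barrier that comes to 21.5 kcal/mol in electronic energy above the minimum at the reactant end of the path at ωB97M-V/def2-TZVP//B3LYP-D3(BJ)/ma-def2-SVP (with p functions on hydrogen) in a conductor-like polarizable continuum model of water.

What remains is where the step leads. The separated products give a reaction energy of 21.3 kcal/mol in electronic energy between the separate, relaxed molecules of the two sides at ωB97M-V/def2-TZVP//B3LYP-D3(BJ)/ma-def2-SVP (with p functions on hydrogen) in a conductor-like polarizable continuum model of water. The blind forecast of -1.0 kcal/mol for the reaction energy in electronic energy between the separate, relaxed molecules of the two sides at ωB97M-V/def2-TZVP//B3LYP-D3(BJ)/ma-def2-SVP (with p functions on hydrogen) in a conductor-like polarizable continuum model of water lies 22.3 kcal/mol under the calculated value. The path has a reaction energy of 17.7 kcal/mol in electronic energy between the minima at the two ends of the path at ωB97M-V/def2-TZVP//B3LYP-D3(BJ)/ma-def2-SVP (with p functions on hydrogen) in a conductor-like polarizable continuum model of water. The geometry level gives a reaction energy of 20.5 kcal/mol in electronic energy between the minima at the two ends of the path at B3LYP-D3(BJ)/ma-def2-SVP (with p functions on hydrogen) in a conductor-like polarizable continuum model of water.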